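Let's begin with the bonds that have to be made and broken in `C=CC[C@@H]1C[C@@H:6]2[CH:5]=[N:1][C@@:4]1(C)[N:2]=[N:3]2>>C=CC[C@@H]1C[CH:6]=[CH:5][N:1]=[C:4]1C.[N:3]#[N:2]`. Which bonds have to break? C4-N2 and N3-C6, and those two are all. Which have to be made? Look for a pair of atoms joined on the right and apart on the left, and you find none: every other change is a change of order between atoms already bonded. C4-N1 rises to a double bond. C6-C5 rises to a double bond. C5-N1 drops to a single bond. N2-N3 rises to a triple bond, and that pair leaves as `N#N`.

Now read the reactant, `C=CC[C@@H]1C[C@@H:6]2[CH:5]=[N:1][C@@:4]1(C)[N:2]=[N:3]2`. Where are C4 and C6? They are the two bridgeheads of a bicyclic skeleton, and three bridges of two atoms each run between them. One bridge is N2 and N3, joined by a double bond. Another is N1 and C5, also joined by a double bond, with N1 on C4 and C5 on C6. The third is a ring carbon bearing the allyl group, attached to C4, and a methylene group, attached to C6. C4 also carries the methyl group, and C6 carries a hydrogen.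

What remains when the nitrogen bridge is gone? The other two bridges stay, and they make up the six-membered ring of the product `C=CC[C@@H]1C[CH:6]=[CH:5][N:1]=[C:4]1C`. In that ring N1 stands between C4 and C5, with a double bond to C4, and C5 has a double bond to C6. The methyl group and the allyl group stay on neighbouring ring atoms. The carbon with the allyl group stays a stereocentre as drawn, while C4 and C6 stop being stereocentres.

How do the electrons balance? Three pairs move around the six labelled atoms. The pair of C4-N2 passes into N2-N3, the pair of N3-C6 passes into C6-C5, and the second pair of C5-N1 passes into C4-N1.

How high is the barrier on the way to losing that nitrogen?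

Each number in a solvent rests on single points at the gas-phase geometries, in electronic energy at B3LYP-D3(BJ)/def2-SVP, and is set against the gas phase; the barrier is counted from the minimum at the reactant end of the path; up to 0.5 kcal/mol counts as about the same. For this step the calculation finds a barrier of 7.1 kcal/mol in the gas phase. For acetonitrile, the conductor-like model raises the barrier by 1.8 kcal/mol; SMD raises it by 2.3 kcal/mol. For toluene, the conductor-like model raises the barrier by 1.0 kcal/mol; SMD raises it by 1.1 kcal/mol. In the conductor-like model the barrier comes out 0.8 kcal/mol higher in acetonitrile than in toluene. Charges are IAO charges. The labelled atoms as drawn are C4, C5, C6, N1, N2 and N3: C4-N2 and N3-C6 break, C4-N1 and C6-C5 rise to double bonds, C5-N1 drops to a single bond, and N2-N3 rises to a triple bond. The labelled atoms bear about as much charge, whatever its sign, at the transition state as at the reactant end of the path. Of every 100 steps computed alike whose labelled atoms bear about as much charge, signs aside, at the transition state, acetonitrile in the conductor-like model lowers the barrier in 51, leaves it about the same in 33 and raises it in 16: this step is one of the 16 with the higher barrier; in SMD acetonitrile raises this step's barrier.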